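`C/C=[C:8](O)\[C:6](=[C:7](\C)N)[NH2:5]`

An amino group, with its nitrogen N5, sits on C6, and a double bond joins C6 to C7. C7 carries a second amino group and a methyl group. On its other side C6 is bonded to C8, which carries a hydroxyl group and is joined by a double bond to a carbon bearing one hydrogen and a methyl group. The reactant is an open-chain diene with three nitrogen or oxygen groups on its four chain carbons.

The step as drawn is `C/C=[C:8](O)\[C:6](=[C:7](\C)N)[NH2:5]>>C/C=[C:8](/O)[C:7](C)(N)[C-:6]=[NH2+:5]`.

Its class: steps of two public data sets, computed anew, in which bonds between the same elements form, break and change their order in the same pattern.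

Which bonds change? C8-C7 forms and C8-C6 breaks, so C8 passes from C6 to the neighbouring carbon C7 and takes its hydroxyl group and its double bond along. C6-C7 drops to a single bond. C6-N5 rises to a double bond.

What stays in place? The amino and methyl groups remain on C7, and the hydroxyl group remains on C8. N5 holds its two hydrogens on both sides of the step, and no hydrogen changes its atom.

How do the reacting atoms stand at the saddle point? There C6, C7 and C8 form a ring of three atoms, and C6-N5 lies outside that ring.

What is new in the product `C/C=[C:8](/O)[C:7](C)(N)[C-:6]=[NH2+:5]`? C7 now bears four groups: the methyl group, the amino group, C8 and C6. C6 has just two neighbours, C7 and N5, and carries a formal negative charge, while N5 carries a formal positive charge.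

Barriers from the minimum at the reactant end of the path, in electronic energy, in the gas phase, on geometries optimised at B3LYP-D3(BJ)/def2-SVP.

-0.9 kcal/mol: by so much this step's barrier moves from B3LYP/def2-SVP, 60.4 kcal/mol, to B3LYP-D3(BJ)/def2-SVP, 59.5 kcal/mol.

Of its class 116 steps are computed alike: for them that move has a median of -0.1 kcal/mol, and eight of ten lie between -0.6 kcal/mol and +0.3 kcal/mol: this step lies under the lower end of that span.

Between B3LYP/def2-SVP and B3LYP-D3(BJ)/def2-SVP the class's median move is small, -0.1 kcal/mol: on a next step of this class computed alike it is the allowance that counts: 0.5 kcal/mol around the barrier at B3LYP/def2-SVP with the median added, as in eight of ten or more of these steps.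

On this step itself 60.4 kcal/mol with the median added gives 60.3 kcal/mol, 0.8 kcal/mol from the 59.5 kcal/mol at B3LYP-D3(BJ)/def2-SVP: outside that allowance; taken as it is, the barrier at B3LYP/def2-SVP misses that at B3LYP-D3(BJ)/def2-SVP by 0.9 kcal/mol; this step is itself among the 116 steps counted.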